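From the two separate partners to the closed ring, where does the saddle point of this step lie? The reaction as drawn is `CC(=O)[C:3]#[N+:9][N-:8]C.C[C@@H](C(F)(F)F)[CH:7]=[O:5]>>CC(=O)[C:3]1=[N:9][N:8](C)[C@H:7]([C@@H](C)C(F)(F)F)[O:5]1`. As drawn, from left to right, this step is a 1,3-dipolar cycloaddition of a nitrile imine to a carbonyl group. Partner A is `C[N-:8][N+:9]#[C:3]C(C)=O`, which bears C3, N8 and N9, and partner B is `C[C@H]([CH:7]=[O:5])C(F)(F)F`, which bears O5 and C7. In partner A, C3 carries the acetyl group and is triple-bonded to N9; N9 is joined to N8, which carries a methyl group. The formal charges are plus on N9 and minus on N8. In partner B, C7 is the aldehyde carbon, double-bonded to O5, and the carbon next to it bears a methyl group and a trifluoromethyl group. Two bonds form, C3-O5 and N8-C7. The product holds a five-membered ring. C3-N9, triple in partner A, is double in the product, and O5-C7 drops to a single bond.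

Does the path pass through one saddle point alone, or through an intermediate? The path runs in one stage. By bond order is meant the Wiberg bond order in the IAO basis, by charge the IAO charge, at B3LYP-D3(BJ)/def2-SVP. How long are the two new contacts at the saddle point? The optimised structure has lengths of 2.16 Å for C3-O5 and 2.09 Å for N8-C7 at the transition state. The finished ring has a C3-O5 distance of 1.39 Å at the product end of the path and an N8-C7 distance of 1.46 Å. How far has the bonding come? The new contacts carry a C3-O5 bond order of 0.20 at the transition state and an N8-C7 bond order of 0.34, while the bonds already present stand at a C3-N9 bond order of 2.07, an O5-C7 bond order of 1.60 and an N8-N9 bond order of 1.43. The two forming bonds have made 26% of their change in bond order on average, and the saddle point is early.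

Which partner supplies electrons on the way there? Partner A has given up 0.18 e of charge at the transition state, and partner B has taken up 0.18 e of charge at the transition state.

What remains is the energy of the step. What follows is electronic energy at ωB97M-V/def2-TZVP on geometries from B3LYP-D3(BJ)/def2-SVP in the gas phase wherever nothing else is named, with each barrier counted from the complex of the two partners. What does it cost to bend each partner into its saddle-point shape? The electronic distortion energy of partner B at B3LYP-D3(BJ)/def2-SVP in the gas phase, 7.0 kcal/mol, is smaller than that of partner A, 16.2 kcal/mol. Set against this cost stands an electronic interaction energy of -25.4 kcal/mol between the two distorted partners at the transition state at B3LYP-D3(BJ)/def2-SVP in the gas phase. How high is the pass, and where does the step end? The calculation gives an 11.0 kcal/mol barrier in electronic energy above the complex of the two partners at ωB97M-V/def2-TZVP//B3LYP-D3(BJ)/def2-SVP in the gas phase. The path closes with a reaction energy of -45.9 kcal/mol in electronic energy between the minima at the two ends of the path at ωB97M-V/def2-TZVP//B3LYP-D3(BJ)/def2-SVP in the gas phase.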